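`COC(OC)/[C:1](C)=[S+:7]/[O-:4].FC(F)(F)[C:2]#[CH:8]`

Notes to self, straight off the drawing. C1 carries a methyl group and a dimethoxymethyl group, which is a carbon with one hydrogen and two methoxy groups on it. The same C1 is doubly bonded to S7, drawn with a positive charge, and S7 holds O4, drawn with a negative charge: `COC(OC)/[C:1](C)=[S+:7]/[O-:4]`. So C1, S7 and O4 make a chain of three atoms, with both carbon groups on the C1 end and bare oxygen on the other. The partner is `FC(F)(F)[C:2]#[CH:8]`: a triple bond between C2 and C8, with a trifluoromethyl group on C2 and a single hydrogen on C8.

Whole reaction: `COC(OC)/[C:1](C)=[S+:7]/[O-:4].FC(F)(F)[C:2]#[CH:8]>>COC(OC)[C@:1]1(C)[S:7][O:4][CH:8]=[C:2]1C(F)(F)F`. The two ends of the chain, C1 and O4, take up the two carbons of the triple bond. C1-C2 forms, joining the carbon end of the chain to the carbon with the trifluoromethyl group. O4-C8 forms, joining the oxygen end to the carbon with the hydrogen. Two bonds form and none breaks. C1-S7 drops to a single bond, and C2-C8 drops to a double bond. S7 and O4 stay joined, and both formal charges are gone in the product.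

The product is `COC(OC)[C@:1]1(C)[S:7][O:4][CH:8]=[C:2]1C(F)(F)F`. Its ring has five atoms, in the order C1, S7, O4, C8, C2. C1 is now a ring carbon with four different neighbours: S7, C2, the methyl group and the dimethoxymethyl group. The drawing gives it a defined configuration. The two methoxy groups stay on their carbon, outside the ring. The trifluoromethyl group stays on C2, which puts it on the ring atom next to C1. C8 keeps its hydrogen and sits between O4 and C2.

This reaction's class has a card, which rests on 33 reactions of our own computing; each is, as drawn, a 1,3-dipolar cycloaddition of a sulfine (a thiocarbonyl oxide) to an alkyne, and has a path that joins its two ends; all of them are computed here along the path that bonds the substituted carbon of the alkyne to the carbon end of the dipole, and vary in the group trans to the oxygen on the thiocarbonyl S-oxide's methyl-bearing carbon and in the group on the triple bond. A barrier counts from the separated molecules; all energies are electronic, at ωB97M-V/def2-TZVP//B3LYP-D3(BJ)/def2-SVP in the gas phase. Eight of ten barriers of the card lie between 17.0 kcal/mol and 23.7 kcal/mol; the median is 19.5 kcal/mol. How far such an estimate carries, the members show: left out in turn and given the median of the others, they are missed by 1.9 kcal/mol on the mean; for 64% of them the estimate lies within two kcal/mol. Made without this reaction, the estimate is 19.5 kcal/mol. Calculated, the barrier is 19.1 kcal/mol. Against the card's middle eight tenths this barrier lies inside the span. The estimate came out 0.4 kcal/mol too high, a miss smaller than the card's mean error of 1.9 kcal/mol. At the saddle point, C1-C2: between 2.32 Å and 2.54 Å in eight of ten of the card's reactions, 2.42 Å by the card's estimate, 2.36 Å in the calculation; O4-C8: between 1.90 Å and 2.04 Å in eight of ten of the card's reactions, 1.97 Å by the card's estimate, 2.01 Å in the calculation. The saddle point is early, judged by how far the bond changes have come.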